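Student: Starting from nothing but the drawing of `COC(=O)CC[C@H:6]([CH3:7])[O:3][C:2](SC)=[S:9]>>COC(=O)CC[CH:6]=[CH2:7].CS[C:2](=[O:3])[SH:9]`, how far could one get in forecasting this step, and what does the calculation then give?

Tutor: The forecaster pictured a single passage of H7 from C7 to S9 through a ring of six atoms, with C6-O3 breaking in the same motion. The step drawn here, read from left to right, is a Chugaev elimination.

Let us go through the drawing slowly. In the reactant, C6 carries a methyl carbon, C7, and the oxygen O3. O3 is joined to C2, and C2 carries the sulfur S9 through a double bond, along with a methylthio group. On the right, C6 and C7 are doubly bonded at the end of the chain, and in the small fragment C2 holds O3 as a carbonyl oxygen while S9 holds the former H7. So H7-S9 forms, while H7-C7 and C6-O3 break. C7-C6 rises to a double bond, O3-C2 rises to a double bond, and C2-S9 drops to a single bond.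

The forecaster reasoned that the thiocarbonyl sulfur S9 would be a good internal base. It expected this to make the climb easier than in the matching elimination of a carboxylate ester. It reasoned that a hydrogen on an unactivated methyl group should offer no special weakening of H7-C7. The forecaster judged that a secondary center at C6 should stabilise the partial positive charge building as C6-O3 lengthens. The forecaster concluded that the barrier should lie below those of ester pyrolysis. For the geometry, the forecaster expected C6-O3 to be strongly stretched, since its loosening should lead the process. The hydrogen should be about midway in its passage to sulfur. The forecaster inferred that the transition state should be central.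

Now to the calculation, and to the height of the climb. Unless the sentence names something else, read every energy as electronic energy at M06-2X/def2-TZVP on geometries from B3LYP-D3(BJ)/def2-SVP in the gas phase and every barrier as measured from the reactant at its lowest located minimum. Here the step costs a barrier of 41.0 kcal/mol above the reactant at its lowest located minimum, in electronic energy at M06-2X/def2-TZVP//B3LYP-D3(BJ)/def2-SVP in the gas phase. The blind forecast of 36.0 kcal/mol for the barrier in electronic energy above the reactant at its lowest located minimum at M06-2X/def2-TZVP//B3LYP-D3(BJ)/def2-SVP in the gas phase proved 5.0 kcal/mol too low. Across the whole step, the calculation has a 15.2 kcal/mol reaction energy between the separate, relaxed molecules of the two sides, in electronic energy at M06-2X/def2-TZVP//B3LYP-D3(BJ)/def2-SVP in the gas phase.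

Next comes the saddle point itself, which has a single imaginary frequency of 458i cm-1. Take the bond that gives up the hydrogen. The path opens with H7-C7 at 1.10 Å at the reactant end of the path and comes to H7-C7 at 1.24 Å at the transition state. The forecast of 1.35 Å for H7-C7 proved 0.11 Å too long. Now the bond to oxygen, which starts from C6-O3 at 1.46 Å at the reactant end of the path and arrives at C6-O3 at 2.17 Å at the transition state. The forecast of 2.05 Å for C6-O3 proved 0.12 Å too short, which counts as a hit. The sulfur end of the hydrogen's passage has H7-S9 at 1.84 Å and H7-S9 at 1.36 Å at the product end of the path.

There remains the look of the transition state. By bond order is meant the Wiberg bond order in the IAO basis, by charge the IAO charge, at B3LYP-D3(BJ)/def2-SVP. Around the ring the calculation shows an H7-S9 bond order of 0.31 at the transition state, an H7-C7 bond order of 0.59 and a C6-O3 bond order of 0.24. Elsewhere in the ring stand a C7-C6 bond order of 1.33, an O3-C2 bond order of 1.53 and a C2-S9 bond order of 1.29. Along the path the bonds change in one stage. Along the path C6-O3 changes before H7-C7, and along the path H7-C7 and H7-S9 change together. Bond by bond, C6-O3 has made 73% of its change in bond order at the transition state. H7-C7 has made 39% of its change in bond order, and H7-S9 has made 33% of its change in bond order. The three forming and breaking bonds have made 48% of their change in bond order on average. The blind forecast that the transition state would be central holds: this is a central transition state.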